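Which groups sit on or next to the reacting atoms in `COC(=O)[C:4](/[CH:1]=[CH:9]/c1cccc([N+](=O)[O-])c1)=[N+:8]=[N-:7]>>COC(=O)[C:4]1=[CH:1][C@@H:9](c2cccc([N+](=O)[O-])c2)[N:7]=[N:8]1`? C4 carries the methyl ester group and the diazo unit, whose inner nitrogen N8 bears a formal positive charge and whose terminal nitrogen N7 bears a formal negative one. C4 is also joined to C1, a vinyl carbon with one hydrogen. C1 is double-bonded to C9, which carries one hydrogen and a phenyl ring with a nitro group at the meta position.

As drawn, from left to right, this step is a 1,5-electrocyclisation of a vinyldiazo compound to a 3H-pyrazole.

Which bond is new? C9-N7 forms, joining the outer vinyl carbon to the terminal nitrogen of the diazo unit. One bond forms in the drawing, and none breaks.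

Which drawn bonds change their order? C9-C1 drops to a single bond. C1-C4 rises to a double bond. The carbon-nitrogen double bond of the diazo unit becomes a single bond.

What is new in the product? `COC(=O)[C:4]1=[CH:1][C@@H:9](c2cccc([N+](=O)[O-])c2)[N:7]=[N:8]1` holds a five-membered ring of C4, C1, C9, N7 and N8, closed by the new bond. C9 is now a stereocentre bearing its hydrogen, the nitrophenyl ring, C1 and N7. The formal charges of the diazo unit are gone.

One level throughout, B3LYP-D3(BJ)/def2-SVP, gas phase, geometries and harmonic frequencies included; in this class one molecule passes through the saddle point; each barrier is taken from the reactant at its lowest located minimum.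

No vibration is ever at rest; what all of them keep at absolute zero is the zero-point energy, and its change enters the barrier.

This step's barrier goes from 28.2 kcal/mol in electronic energy to 27.2 kcal/mol with zero-point energy: by -1.0 kcal/mol.

The class is counted over 74 steps: their median correction is -1.0 kcal/mol, and four in five of them fall between -1.2 kcal/mol and -0.8 kcal/mol; the step told here lies inside that range.

A margin of 0.2 kcal/mol around the electronic barrier less 1.0 kcal/mol took in at least four in five of these steps: keep it for a further step.

Checked on this step itself: 27.2 kcal/mol from the rule, 27.2 kcal/mol from the calculation, a distance of 0.0 kcal/mol, inside the margin.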